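The structures as drawn, `CO[B:2](OC)[CH2:8]/[CH:4]=[CH:5]/C=O>>CO[B:2](OC)[C@H:5](C=O)[CH:4]=[CH2:8]`, put a boron atom, B2, bearing two methoxy groups, on the methylene end C8 of the reactant, and an aldehyde group on C5, at the other end of the double bond between C4 and C5. In the product B2 sits on C5, which keeps the aldehyde group, and C4 and C8 make up a vinyl group. B2-C5 forms and B2-C8 breaks, while C8-C4 rises to a double bond and C4-C5 drops to a single bond. The step drawn here, read from left to right, is a 1,3-borotropic shift of an allylboron compound.

How high is the saddle point between these two structures, and how many numbers can be quoted for its height? From which minimum is that height counted? Unless something else is named, an energy here is an electronic energy at ωB97M-V/def2-TZVP on geometries from B3LYP-D3(BJ)/def2-SVP in the gas phase, and a barrier is counted from the reactant at its lowest located minimum. The series of energies starts with the bare electronic term, where the calculation finds a barrier of 39.0 kcal/mol in electronic energy above the reactant at its lowest located minimum at ωB97M-V/def2-TZVP//B3LYP-D3(BJ)/def2-SVP in the gas phase.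

Zero-point energy is the vibrational energy that a molecule retains at absolute zero, in the lowest state of each of its vibrations. With that term included, the saddle point stands at a barrier of 38.2 kcal/mol in electronic energy with zero-point energy above the reactant at its lowest located minimum at ωB97M-V/def2-TZVP//B3LYP-D3(BJ)/def2-SVP in the gas phase. Going from electronic energy to electronic energy with zero-point energy at B3LYP-D3(BJ)/def2-SVP in the gas phase moves the barrier, counted from the reactant at its lowest located minimum, by 0.8 kcal/mol, which counts as about the same. The next kind is enthalpy, with a barrier of 37.5 kcal/mol in enthalpy above the reactant at its lowest located minimum at ωB97M-V/def2-TZVP//B3LYP-D3(BJ)/def2-SVP in the gas phase. Going from electronic energy to enthalpy at B3LYP-D3(BJ)/def2-SVP in the gas phase lowers the barrier, counted from the reactant at its lowest located minimum, by 1.5 kcal/mol. Free energy comes next, and the harmonic treatment yields a barrier of 40.9 kcal/mol in free energy (harmonic, 1 atm) above the reactant at its lowest located minimum at ωB97M-V/def2-TZVP//B3LYP-D3(BJ)/def2-SVP in the gas phase. Going from electronic energy to free energy (harmonic, 1 atm) at B3LYP-D3(BJ)/def2-SVP in the gas phase raises the barrier, counted from the reactant at its lowest located minimum, by 1.9 kcal/mol. The treatment of low modes is a further choice within free energy, and with it the calculation arrives at a barrier of 39.6 kcal/mol in free energy (low modes after Grimme, 1 atm) above the reactant at its lowest located minimum at ωB97M-V/def2-TZVP//B3LYP-D3(BJ)/def2-SVP in the gas phase. Going from electronic energy to free energy (low modes after Grimme, 1 atm) at B3LYP-D3(BJ)/def2-SVP in the gas phase moves the barrier, counted from the reactant at its lowest located minimum, by 0.6 kcal/mol, which counts as about the same. The standard state is the remaining setting of this series, and the alternative one brings a barrier of 40.9 kcal/mol in free energy (harmonic, 1 M) above the reactant at its lowest located minimum at ωB97M-V/def2-TZVP//B3LYP-D3(BJ)/def2-SVP in the gas phase. With the low modes treated as before, the same standard state brings a barrier of 39.6 kcal/mol in free energy (low modes after Grimme, 1 M) above the reactant at its lowest located minimum at ωB97M-V/def2-TZVP//B3LYP-D3(BJ)/def2-SVP in the gas phase.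

From where, then, does the count begin? Every barrier so far shares the zero named at the outset. The minimum at the reactant end of the path is a starting point of its own, and back in electronic energy the calculation reports a barrier of 36.8 kcal/mol in electronic energy above the minimum at the reactant end of the path at ωB97M-V/def2-TZVP//B3LYP-D3(BJ)/def2-SVP in the gas phase.

Where does the step lead? The path closes with a 2.6 kcal/mol reaction energy in electronic energy between the minima at the two ends of the path at ωB97M-V/def2-TZVP//B3LYP-D3(BJ)/def2-SVP in the gas phase. The step has a 3.6 kcal/mol reaction energy in electronic energy between the minima at the two ends of the path at B3LYP-D3(BJ)/def2-SVP in the gas phase.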